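We begin with the bonds to be made in `CC(=O)[N-:9]/[N+:2](C)=[N:4]/C.C/[CH:1]=[CH:6]/CC#N>>CC(=O)[N:9]1[N:2](C)[N:4](C)[C@@H:1](C)[C@@H:6]1CC#N`: N4-C1 and N9-C6 form. N4-N2 drops to a single bond, and C1-C6 drops to a single bond.

Let us see who carries what. On the left, N9 bears the acetyl group and a formal negative charge, N2 bears a methyl group and a formal positive charge, and N4 bears the other methyl group. In the alkene, C1 carries a methyl group and C6 a cyanomethyl group. The product has neither formal charge, and N9, N2, N4, C1 and C6 stand in a five-membered ring.

The step drawn here, read from left to right, is a 1,3-dipolar cycloaddition of an azimine to an alkene.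

The saddle point is exo, taking the methyl group on the alkene as reference. We optimise it and the minima on both sides at B3LYP-D3(BJ)/def2-SVP in the gas phase. Every other level on our board is a single point on those geometries.

So two questions stand open. How high is this saddle point at each level? And how far do the numbers differ from one level to the next?

One convention for the whole board: barriers are counted from the separated molecules; unless something else is named they are given in electronic energy, in the gas phase, at B3LYP-D3(BJ)/def2-SVP. The calculation gives us a barrier of 5.5 kcal/mol in electronic energy above the separated molecules at B3LYP-D3(BJ)/def2-SVP in the gas phase. The next line we write is a barrier of 8.7 kcal/mol in electronic energy above the separated molecules at M06-2X/6-31G(d)//B3LYP-D3(BJ)/def2-SVP in the gas phase. Keeping that functional and taking the other basis set, we write a barrier of 10.8 kcal/mol in electronic energy above the separated molecules at M06-2X/6-311+G(d,p)//B3LYP-D3(BJ)/def2-SVP in the gas phase. The last single point brings a barrier of 14.2 kcal/mol in electronic energy above the separated molecules at ωB97X-D/def2-TZVP//B3LYP-D3(BJ)/def2-SVP in the gas phase.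

Now the reaction energies, in the same order of levels. We open this column with a reaction energy of -48.5 kcal/mol in electronic energy between the separate, relaxed molecules of the two sides at B3LYP-D3(BJ)/def2-SVP in the gas phase. Beneath it we put a reaction energy of -54.9 kcal/mol in electronic energy between the separate, relaxed molecules of the two sides at M06-2X/6-31G(d)//B3LYP-D3(BJ)/def2-SVP in the gas phase. The third line is a reaction energy of -50.7 kcal/mol in electronic energy between the separate, relaxed molecules of the two sides at M06-2X/6-311+G(d,p)//B3LYP-D3(BJ)/def2-SVP in the gas phase. The column closes with a reaction energy of -47.2 kcal/mol in electronic energy between the separate, relaxed molecules of the two sides at ωB97X-D/def2-TZVP//B3LYP-D3(BJ)/def2-SVP in the gas phase.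

Back to the saddle point, where we set each single point against the geometry's own level. We keep the order of the barriers. In electronic energy in the gas phase, the change from B3LYP-D3(BJ)/def2-SVP to M06-2X/6-31G(d)//B3LYP-D3(BJ)/def2-SVP raises the barrier, counted from the separated molecules, by 3.3 kcal/mol. With the other basis set, in electronic energy in the gas phase, the change from B3LYP-D3(BJ)/def2-SVP to M06-2X/6-311+G(d,p)//B3LYP-D3(BJ)/def2-SVP raises the barrier, counted from the separated molecules, by 5.4 kcal/mol. For the last single point, in electronic energy in the gas phase, the change from B3LYP-D3(BJ)/def2-SVP to ωB97X-D/def2-TZVP//B3LYP-D3(BJ)/def2-SVP raises the barrier, counted from the separated molecules, by 8.8 kcal/mol.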